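Notes to self on this step. In `CC(=O)/[CH:7]=[N+:3](\C)[CH2-:1]` an acetyl group sits on C7 and a methyl group on N3, the atom next to it; N3 carries the formal positive charge, and C1, a methylene end, carries the formal negative one. In `CN(C)[CH:8]=[CH2:9]` a dimethylamino group sits on C8, and C9 is a methylene end. The pair is drawn going to `CC(=O)[C@@H:7]1[N:3](C)[CH2:1][C@H:8](N(C)C)[CH2:9]1`.

The step drawn here, read from left to right, is a 1,3-dipolar cycloaddition of an azomethine ylide to an alkene.

Two bonds form: C7-C9 joins the acetyl-bearing carbon to the methylene end of the alkene, and C1-C8 joins the methylene end of the ylide to the amino-bearing carbon of the alkene. C9-C8 drops to a single bond. New in the product is a five-membered ring of C7, N3, C1, C8 and C9, and the drawing has no formal charges left. N3 is now a neutral amine nitrogen with three single bonds. C7 bears the acetyl group and one hydrogen, C8 bears the dimethylamino group and one hydrogen, and both are drawn as stereocentres.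

On geometries from B3LYP-D3(BJ)/def2-SVP throughout: electronic energies in the gas phase, with barriers from the separated molecules. This step's barrier is 17.3 kcal/mol at B3LYP/def2-SVP and 7.0 kcal/mol at B3LYP-D3(BJ)/def2-SVP: it moves by -10.3 kcal/mol. In its class 170 steps are computed alike, median move -9.2 kcal/mol; the middle eight tenths reach from -10.6 kcal/mol to -7.5 kcal/mol: this step lies inside that span. Take the barrier at B3LYP/def2-SVP of a next step computed alike and add the median of its class; the barrier at B3LYP-D3(BJ)/def2-SVP should lie within 1.7 kcal/mol of that: in eight of ten cases or more a counted step stayed within the allowance. With nothing added this step's barriers at B3LYP/def2-SVP and at B3LYP-D3(BJ)/def2-SVP lie 10.3 kcal/mol apart; after the median is added the sum, 8.1 kcal/mol, stands 1.1 kcal/mol away, within the allowance. This step is one of the 170 steps counted.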